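How far apart do two kinds of calculation put the barrier of this step, and what do I allow for on a next step of its sort?

Start with the drawing, `C=[C:9](N)[C:7](=C)C.N[NH2:4]>>C=[C:7](C)[NH:4]N.C=[CH:9]N`, where C9 bears an amino group and a methylene end, and its neighbour C7 bears a methyl group and a methylene end. This step is classed by the bonds that change in it: a carbon-hydrogen bond forms, a carbon-nitrogen bond forms, a carbon-carbon bond breaks and a hydrogen-nitrogen bond breaks; the other members are steps that start from two molecules, taken from a public data set and computed anew, that share this pattern. Of a structure only the changing bonds, and which of them have an atom in common, decide on membership; 10 non-hydrogen atoms is the largest member's size.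

The partners are the diene `C=[C:7](C)[C:9](=C)N`, whose two carbon-carbon double bonds are joined through the single bond C9-C7, and hydrazine, `N[NH2:4]`, two nitrogens joined by a single bond, each bearing two hydrogens. Two bonds break: C9-C7 in the diene, and N4-H4, one of the two bonds from N4 to hydrogen. Two bonds form: C9-H4 and C7-N4. At the saddle point the reacting atoms C9, C7, N4 and H4 form a ring of four atoms. What is new in the products lies at the two carbons that have parted: C7 now bears N4 in place of C9, in `C=[C:7](C)[NH:4]N`, and C9 now bears the former H4 in place of C7, in `C=CN`.

On geometries from B3LYP-D3(BJ)/def2-SVP throughout: electronic energies in the gas phase, with barriers from the separated molecules. 67.5 kcal/mol at B3LYP-D3(BJ)/def2-SVP, 74.1 kcal/mol at ωB97M-V/def2-TZVP: this step's barrier moves by +6.6 kcal/mol between the two. For that change the class's median is +7.3 kcal/mol over 90 steps computed alike; eight of ten lie between +3.6 kcal/mol and +8.7 kcal/mol; this step lies inside that span. For a next step of this class computed alike, add the class's median to its barrier at B3LYP-D3(BJ)/def2-SVP and allow 3.7 kcal/mol either way for the barrier at ωB97M-V/def2-TZVP: of the steps counted, eight of ten or more bear that out. Taken as it is, this step's barrier at B3LYP-D3(BJ)/def2-SVP misses the one at ωB97M-V/def2-TZVP by 6.6 kcal/mol; with the median added it reads 74.8 kcal/mol and misses by 0.7 kcal/mol: within the allowance. The 90 steps counted include this step.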